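Question: how far along its path does the saddle point of this step lie, and where does that place the step among its like?

The ring in which the bonds change is the ring of the reacting atoms at the saddle point, six atoms in a chair, and those atoms carry their labels in the reaction as drawn: `Fc1cc(F)cc([C@H:1]([CH:9]=[CH2:3])[O:7][C:4](C(Cl)(Cl)Cl)=[NH:6])c1>>Fc1cc(F)cc(/[CH:1]=[CH:9]/[CH2:3][NH:6][C:4](C(Cl)(Cl)Cl)=[O:7])c1`. The step drawn here, read from left to right, is a [3,3]-sigmatropic rearrangement of an allylic imidate to an amide (the Overman type).

The reactant is an allylic imidate. C1 is its stereocentre and bears one hydrogen, the oxygen O7, a vinyl group and a phenyl group with two fluorine atoms, each meta to the carbon attached to C1. In the vinyl group the inner carbon is C9, with one hydrogen, and the terminal methylene carbon is C3. O7 links C1 to the imidate carbon C4. C4 bears a trichloromethyl group and is double-bonded to N6, which carries one hydrogen. Read along the connections, the reactant therefore holds an open chain of six atoms, C3, C9, C1, O7, C4 and N6, with C3 and N6 as its unbonded ends.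

The product is an amide. C4 is now a carbonyl carbon, double-bonded to O7 and still bearing the trichloromethyl group. N6, still with one hydrogen, is attached to C3, which remains a methylene carbon. C1 and C9 are the two carbons of an alkene drawn trans, each with one hydrogen, and the difluorophenyl group stays on C1, so the stereocentre of the reactant is gone. The same six atoms again make an open chain, now running O7, C4, N6, C3, C9 and C1, with O7 and C1 as its unbonded ends.

The step makes one new bond and cleaves one: N6-C3 forms and O7-C1 breaks. The drawn double bonds shift along the chain in the same step: C4-O7 rises to a double bond, C1-C9 rises to a double bond, N6-C4 drops to a single bond and C9-C3 drops to a single bond.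

Of the six reacting atoms, C1 carries the phenyl group and C4 the trichloromethyl group, while C9, C3 and N6 carry hydrogen alone beside their bonds in the chain.

Energies are electronic, at B3LYP-D3(BJ)/def2-SVP in the gas phase, counted from the minimum at the reactant end of the path; how far a bond has come means the share made of its change in Wiberg bond order between the path's two ends.

The step has a barrier of 26.5 kcal/mol and a reaction energy of -23.5 kcal/mol.

At the saddle point N6-C3 measures 2.37 Å (bond order 0.21) and O7-C1 measures 2.00 Å (bond order 0.35).

On the mean the two forming and breaking bonds have come 41% of their way at the saddle point; the 221 steps of its class computed alike show a median of 44%, eight of ten between 41% and 47%: this step lies at the lower edge of that span, within a point of its end.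

These steps split at their median reaction energy, -20.4 kcal/mol: the more downhill half has its saddle points at a median of 43%, the other half at 46%: 3 points apart, the more downhill half the less far along, but step by step the tie is weak (a correlation of +0.46 between reaction energy and progress; under +0.50): in this class the two halves do not part clearly; this step is of the more downhill half.

Three classes computed alike, in the order of their median reaction energies, each with that median and with the median of how far the bonds have come at its saddle points: a 1,3-dipolar cycloaddition of an azomethine imine to an alkyne, 58 steps: -58.4 kcal/mol, 24%; this step's class, 221 steps: -20.4 kcal/mol, 44%; a four-electron ring opening of a 1-azetine, 354 steps: -6.3 kcal/mol, 47%.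

Over the steps of this step's class the bond in N6-C3's place is the further along at the saddle point in 0 of every 100, the one in O7-C1's place in 94; in 6 the two are level or no call can be made; in this step O7-C1 is the further along.

On a next step of this step's class allow for 3 points to either side of the class's median: eight of ten or more of its steps lie within that. On the same geometries the more reliable ωB97M-V/def2-TZVP gives this step a barrier of 33.6 kcal/mol and a reaction energy of -19.2 kcal/mol. At ωB97M-V/def2-TZVP the median reaction energy for this step's class would be about -17 kcal/mol in place of -20.4 kcal/mol.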